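How far apart do the two calculations put the barrier of this step, and what should I allow for on the next step of its kind?

Look at the groups on the reacting atoms in `[H]/[C-:1]=[N+:2](\C)[C:6]#N>>C/[N:2]=[CH:1]/[C:6]#N`: C1 carries a single hydrogen, and N2 carries a methyl group and a cyano group, attached through its carbon, C6. The bonds that change in this step: a carbon-carbon bond forms and a carbon-nitrogen bond breaks; the members of its class, steps that start from one molecule, drawn from a public data set and recomputed here, share this pattern. The sorting looks at the changing bonds and at which of them share an atom, at nothing beyond in the molecule; the members hold up to 10 non-hydrogen atoms.

The reactant is one open-chain molecule of five non-hydrogen atoms, with a formal negative charge on C1 and a formal positive charge on N2, and a double bond joins those two atoms. Across that double bond the hydrogen on C1 stands on the same side as the methyl group, and the cyano group stands opposite the hydrogen. The N2-C6 bond breaks and C1-C6 forms, which carries the cyano group from the nitrogen to its carbon neighbour. At the saddle point, C1, N2 and C6 make up a ring of three atoms. The product is an imine with no formal charges: C1 now bears the hydrogen and the cyano group, N2 bears the methyl group, and the cyano group stands opposite the methyl group.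

Electronic energies in the gas phase, barriers from the minimum at the reactant end of the path; both levels on geometries from B3LYP-D3(BJ)/def2-SVP. From B3LYP/def2-SVP to B3LYP-D3(BJ)/def2-SVP this step's barrier goes from 34.7 kcal/mol to 35.0 kcal/mol: by +0.3 kcal/mol. The class's own record, 155 steps computed alike: a median move of +0.3 kcal/mol, eight of ten from -0.3 kcal/mol to +0.8 kcal/mol: this step lies inside that span. The class's median move is small, +0.3 kcal/mol, so it is the allowance that counts; for a next step computed alike expect the barrier at B3LYP-D3(BJ)/def2-SVP within 0.6 kcal/mol of its barrier at B3LYP/def2-SVP plus the class's median: the sum lay that near in eight of ten or more of the steps counted. With nothing added this step's barriers at B3LYP/def2-SVP and at B3LYP-D3(BJ)/def2-SVP lie 0.3 kcal/mol apart; adding the median gives 35.0 kcal/mol and leaves 0.0 kcal/mol: within the allowance. This step is one of the 155 steps counted.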